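Bonds to account for in `O=[C:7]1[CH2:6][C@:9](c2ccccc2Cl)(C(F)(F)F)[O:5]1>>O=[C:7]=[O:5].FC(F)(F)[C:9](c1ccccc1Cl)=[CH2:6]`: C6-C7 breaks and C9-O5 breaks. As drawn, from left to right, this step is a loss of carbon dioxide from a beta-lactone ([2+2] cycloreversion to an alkene). Reactant, `O=[C:7]1[CH2:6][C@:9](c2ccccc2Cl)(C(F)(F)F)[O:5]1`: a single molecule, a four-membered lactone ring with an exocyclic carbonyl oxygen. Ring atoms by role: O5 is the ring oxygen, C7 the carbonyl carbon, C6 the methylene carbon and C9 the quaternary carbon, with C9 bonded back to O5. C9 is the stereocentre as drawn, and it carries the trifluoromethyl group and an ortho-chlorophenyl ring, with the chlorine on the aryl carbon next to the point of attachment. C6 carries two hydrogens. Product side, molecule one: `O=[C:7]=[O:5]`, carbon dioxide. With C6-C7 gone, C7 is bonded to O5 and to the carbonyl oxygen and to nothing else, and O5-C7 rises to a double bond. Note for later: O5 starts as the ring oxygen and ends as one of the two equivalent oxygens of carbon dioxide. Product side, molecule two: `[CH2:6]=[C:9](c1ccccc1Cl)C(F)(F)F`, the alkene. With C9-O5 gone, C6-C9 rises to a double bond, C6 being the methylene end and C9 the carbon bearing the trifluoromethyl group and the aryl ring. C9 has no stereo mark on the product side. No bond joins the two product molecules. The two reaction energies told here are taken between the separate, relaxed molecules of the two sides, as the product side's energy less the reactant side's; a single level serves throughout, B3LYP-D3(BJ)/def2-SVP in the gas phase, for geometries and harmonic frequencies too; throughout this class one molecule becomes two; free energies are for ideal gases at 298.15 K, each species at 1 atm. The electronic reaction energy of this step, -8.8 kcal/mol, becomes -23.2 kcal/mol in free energy: the correction amounts to -14.4 kcal/mol. By itself the entropy term is -12.9 kcal/mol: each of the two products has translation and rotation of its own, where the one reactant had a single share; beside the entropy term stands -1.5 kcal/mol of zero-point energy and thermal enthalpy. Over all 8,144 computed steps in which one molecule becomes two, whatever their class, none larger than 24 non-hydrogen atoms, the middle one of the corrections is -15.1 kcal/mol; four in five stay between -17.1 kcal/mol and -13.3 kcal/mol; for a step whose class is not counted, that gives: electronic reaction energy less 15.1 kcal/mol, margin 2.0 kcal/mol. That margin comes from the steps counted, most of which lose a small molecule, and does not hold for every class: many steps that split a molecule take off about 18 kcal/mol. Set apart as this class, 172 counted steps show a median correction of -13.4 kcal/mol, with -14.3 kcal/mol to -13.1 kcal/mol for four in five; this step's own correction lies under that range. The reaction energy in free energy of a further step of this class is estimated by its electronic reaction energy less 13.4 kcal/mol, the margin being 0.9 kcal/mol, that range's farthest reach from its median; it is the correction's spread that the margin measures: how accurate the reaction energy is at this level is another matter. This step by the coarser rule: -23.9 kcal/mol, against -23.2 kcal/mol from the calculation, a gap of 0.7 kcal/mol, inside that rule's margin of 2.0 kcal/mol. By the class's rule the estimate is -8.8 kcal/mol less 13.4 kcal/mol, or -22.2 kcal/mol: a gap of 1.0 kcal/mol to the computed -23.2 kcal/mol, outside that rule's margin of 0.9 kcal/mol; the nearer estimate is the coarser one.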